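The bonds that have to be made and broken are read off the drawn reaction, `C[C:9]1(C)[CH:1]=[CH:2][C:7](c2cccc(Cl)c2)=[CH:4][S:8]1>>C[C:9](C)=[CH:1]/[CH:2]=[C:7](/c1cccc(Cl)c1)[CH:4]=[S:8]`. S8-C9 breaks, and no new bond forms between atoms that were apart. C9 carries two methyl groups and C7 a meta-chlorophenyl group, and both groups stay in place. Around the former ring the drawn double bonds shift: S8-C4, C9-C1 and C2-C7 each rise to a double bond, while C1-C2 and C7-C4 each drop to a single bond. As drawn, from left to right, this step is a six-electron ring opening of a 2H-thiopyran, in which the bond from sulfur to the saturated ring carbon breaks, to an open-chain thiocarbonyl compound with a cis middle double bond.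

The drawing alone holds no energy. How high is the barrier of this opening, and how much does that figure depend on what is called the barrier? Which kind of energy is quoted, and which level of theory stands behind it? Throughout, energies are given in electronic energy at ωB97M-V/def2-TZVP//B3LYP-D3(BJ)/def2-SVP in the gas phase, unless something else is named, and a barrier is counted from the reactant at its lowest located minimum. For the saddle point of the opening, the calculation gives a barrier of 31.9 kcal/mol in electronic energy above the reactant at its lowest located minimum at ωB97M-V/def2-TZVP//B3LYP-D3(BJ)/def2-SVP in the gas phase.

Next in line comes the vibrational zero-point correction, which leaves a barrier of 30.3 kcal/mol in electronic energy with zero-point energy above the reactant at its lowest located minimum at ωB97M-V/def2-TZVP//B3LYP-D3(BJ)/def2-SVP in the gas phase. Thermal terms lead on to a barrier of 30.5 kcal/mol in enthalpy above the reactant at its lowest located minimum at ωB97M-V/def2-TZVP//B3LYP-D3(BJ)/def2-SVP in the gas phase. Passing to the free energy, the same saddle point has a barrier of 30.1 kcal/mol in free energy (harmonic, 1 atm) above the reactant at its lowest located minimum at ωB97M-V/def2-TZVP//B3LYP-D3(BJ)/def2-SVP in the gas phase. Changing the treatment of the low vibrational modes brings a barrier of 30.1 kcal/mol in free energy (low modes after Grimme, 1 atm) above the reactant at its lowest located minimum at ωB97M-V/def2-TZVP//B3LYP-D3(BJ)/def2-SVP in the gas phase. The final change concerns the standard state. The standard state is the fixed pressure or concentration to which a free energy refers, and for a dissolved species it is a concentration. On that reference the harmonic treatment gives a barrier of 30.1 kcal/mol in free energy (harmonic, 1 M) above the reactant at its lowest located minimum at ωB97M-V/def2-TZVP//B3LYP-D3(BJ)/def2-SVP in the gas phase. The treatment of the low modes on the same reference gives a barrier of 30.1 kcal/mol in free energy (low modes after Grimme, 1 M) above the reactant at its lowest located minimum at ωB97M-V/def2-TZVP//B3LYP-D3(BJ)/def2-SVP in the gas phase.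

Now the geometries stay fixed and only the electronic structure method is exchanged: the barrier in electronic energy above the reactant at its lowest located minimum in the gas phase, always with the saddle point and the minima on both sides as optimised at B3LYP-D3(BJ)/def2-SVP, comes to 23.8 kcal/mol at B3LYP-D3(BJ)/def2-SVP, 29.9 kcal/mol at M06-2X/6-31G(d), 29.2 kcal/mol at ωB97X-D/6-311+G(d,p), 30.5 kcal/mol at ωB97X-D/def2-TZVP and 31.9 kcal/mol at ωB97M-V/def2-TZVP. Set against the level of the geometry, the same figures appear as shifts. In the first such comparison, going from B3LYP-D3(BJ)/def2-SVP to M06-2X/6-31G(d)//B3LYP-D3(BJ)/def2-SVP, in electronic energy in the gas phase, raises the barrier, counted from the reactant at its lowest located minimum, by 6.1 kcal/mol. In the second, going from B3LYP-D3(BJ)/def2-SVP to ωB97X-D/6-311+G(d,p)//B3LYP-D3(BJ)/def2-SVP, in electronic energy in the gas phase, raises the barrier, counted from the reactant at its lowest located minimum, by 5.4 kcal/mol. In the third, going from B3LYP-D3(BJ)/def2-SVP to ωB97X-D/def2-TZVP//B3LYP-D3(BJ)/def2-SVP, in electronic energy in the gas phase, raises the barrier, counted from the reactant at its lowest located minimum, by 6.7 kcal/mol.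

The step has a 19.7 kcal/mol reaction energy in electronic energy between the minima at the two ends of the path at B3LYP-D3(BJ)/def2-SVP in the gas phase. The step shows a 25.6 kcal/mol reaction energy in electronic energy between the minima at the two ends of the path at ωB97M-V/def2-TZVP//B3LYP-D3(BJ)/def2-SVP in the gas phase.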